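`[BH3-:7][NH3+:5].COC(=O)C[N:3]=[C:4](C)C>>[BH2:7][NH2:5].COC(=O)C[NH:3][CH:4](C)C`

`[BH3-:7][NH3+:5].C[C:4](C)=[N:3]c1ccco1>>[BH2:7][NH2:5].C[CH:4](C)[NH:3]c1ccco1`

One class holds both reactions shown: taken from left to right as drawn, either one is a transfer of two hydrogens from an amine borane to an imine.

The (methoxycarbonyl)methyl member and the 2-furyl member have the same amine borane on the left-hand side, with H7 on B7, H5 on N5, a formal negative charge on B7 and a formal positive charge on N5. Beside it stands an imine, in which N3 and C4 share a double bond. The right-hand side of each reaction holds an uncharged boron-nitrogen molecule, with two hydrogens on B7 and two on N5, and an amine. The bonds H5-N3 and H7-C4 are new on the right-hand side; H5-N5 and B7-H7 are gone. C4-N3 drops to a single bond. The one group that is changed sits directly on N3, an atom whose bonds change, on both sides of the reaction. In the (methoxycarbonyl)methyl member, a methylene carbon is bonded to N3, and the ester group stands on that carbon, one atom away from N3. The 2-furyl group is a ring of five atoms, one of them oxygen. The ring carbon bonded to N3 in the 2-furyl member is next to that oxygen.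

Only the level changes; the reaction energies stay electronic and in the gas phase; a reaction energy is, for both members, the difference between the separate, relaxed molecules of the two sides, left-hand side subtracted from right-hand side; at neither level is a structure relaxed again: reactants and products stand as optimised at B3LYP-D3(BJ)/def2-SVP; reaction energies are ranked with their signs, the more negative being the lower, and not ranked at 1.0 kcal/mol or less apart. For the reaction energy at B3LYP/def2-SVP the calculation returns -27.8 kcal/mol for the (methoxycarbonyl)methyl member and -24.8 kcal/mol for the 2-furyl member; the difference comes to 3.0 kcal/mol, and the lower value belongs to the (methoxycarbonyl)methyl member. At B3LYP-D3(BJ)/def2-SVP, -27.9 kcal/mol is computed as the reaction energy of the (methoxycarbonyl)methyl member, -25.4 kcal/mol as that of the 2-furyl member; the two differ by 2.5 kcal/mol, with the (methoxycarbonyl)methyl member the lower. On paper, the 2-furyl member's reaction forwards and the (methoxycarbonyl)methyl member's backwards add up to an exchange, whose energy is the 2-furyl member's reaction energy less the (methoxycarbonyl)methyl member's. On going from B3LYP/def2-SVP to B3LYP-D3(BJ)/def2-SVP the reaction energy of the (methoxycarbonyl)methyl member shifts by -0.1 kcal/mol, the one of the 2-furyl member by -0.6 kcal/mol; the difference was +3.0 kcal/mol and becomes +2.5 kcal/mol: a change of 0.5 kcal/mol. For 152 counted pairs from 126 reactions of the class, this change of level shifts a reaction energy by 0.3 kcal/mol and the difference within a pair by 0.2 kcal/mol, median sizes; in eight pairs out of ten the difference changes by at most 0.7 kcal/mol; a lower member is named at B3LYP/def2-SVP in 98 pairs; at B3LYP-D3(BJ)/def2-SVP that member stays lower in 90, gives way in none, and the call is too close in 8; this pair was itself counted for the class. In the case of one more pair from this class, take the difference at B3LYP-D3(BJ)/def2-SVP to be its value at B3LYP/def2-SVP: within 0.7 kcal/mol of that value eight times out of ten; the ranking is kept in 90 of 98 ranked pairs; for a single reaction energy the median shift is 0.3 kcal/mol: above a difference's 0.2 kcal/mol, yet under twice that; the accuracy of either level is not what these counts test. Held against that rule, this pair's difference changes by 0.5 kcal/mol, within the rule's 0.7 kcal/mol; the ranking is the same both times: the (methoxycarbonyl)methyl member lies lower at B3LYP/def2-SVP and at B3LYP-D3(BJ)/def2-SVP.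

How often such an estimate holds was counted on some computed cases of the class; for further cases it may hold less often.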